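Which bonds change in this selenium compound, and what does it give on the other side of the arrow?

Look at the groups on and next to the reacting atoms in the reaction as drawn: `C[Se@:4](=[O:5])[CH2:2][CH2:9]c1cccc(F)c1>>C[Se:4][OH:5].Fc1cccc([CH:9]=[CH2:2])c1`.

As drawn, from left to right, this step is a selenoxide syn elimination.

The left side holds a single molecule, `C[Se@:4](=[O:5])[CH2:2][CH2:9]c1cccc(F)c1`. Its selenium atom, Se4, carries three groups: a methyl group, the oxygen O5, drawn doubly bonded, and the methylene carbon C2. Next to C2 stands C9, a second methylene carbon. C9 bears the hydrogen H9, one other hydrogen and a benzene ring, which has a fluorine meta to the point where C9 is attached.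

The right side holds two molecules. One is `C[Se:4][OH:5]`, the selenium fragment, in which O5 bears the former H9. The other is `[CH2:2]=[CH:9]c1cccc(F)c1`, the carbon fragment, a fluorinated ring with a vinyl group made of C9 and C2, where C9 keeps one hydrogen and C2 keeps two.

H9 passes from C9 to O5, and H9-O5 is the new bond, while H9-C9 is lost. C2-Se4 is lost as well, and Se4 is left with the methyl group and O5 as its two neighbours. C9-C2 rises to a double bond, and Se4-O5 drops to a single bond.

Only the level of the energy changes: the geometries are those of B3LYP-D3(BJ)/def2-SVP; by reaction energy is meant the difference between the separate, relaxed molecules of the two sides; electronic energies in the gas phase are used throughout.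

For this step the calculation gives a reaction energy of 0.9 kcal/mol at M06-2X/def2-TZVP and of 2.0 kcal/mol at ωB97M-V/def2-TZVP: a shift of +1.1 kcal/mol.

For this class (99 counted steps), the shift has a median of +1.0 kcal/mol, eight of ten from +0.6 kcal/mol to +1.4 kcal/mol; this step is among those counted and lies inside that span.

For a further step in this class, its reaction energy at M06-2X/def2-TZVP plus 1.0 kcal/mol stands for the one at ωB97M-V/def2-TZVP, allowing 0.4 kcal/mol, as far as that span reaches from the median; what the margin covers is the shift's spread among the counted steps, not the error of either level.

This step by the rule: 0.9 kcal/mol plus 1.0 kcal/mol comes to 1.9 kcal/mol, where ωB97M-V/def2-TZVP gives 2.0 kcal/mol, 0.1 kcal/mol away, inside the margin.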